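Which bonds between the labelled atoms are made and broken in `C[N+:6](C)([O-:5])[CH2:7]/[CH:2]=[CH:9]/c1ccoc1>>C[N:6](C)[O:5][C@H:9](c1ccoc1)[CH:2]=[CH2:7]`, and what stands at the reacting atoms?

The step drawn here, read from left to right, is a [2,3]-Meisenheimer rearrangement of an allylic amine oxide.

C9-O5 forms and C7-N6 breaks. In the reactant, N6 bears two methyl groups and a formal positive charge, and O5, bonded to it, has a formal negative charge. C7 is a methylene carbon between N6 and C2. C2 and C9 share the double bond of the reactant, drawn trans, with C7 on C2 and a furan ring on C9, and each of these two carbons carries one hydrogen. The furan ring, five atoms of which one is oxygen, is bonded to C9 through the ring carbon that is not adjacent to its oxygen. Along the carbon chain, C2-C7 rises to a double bond and C9-C2 drops to a single bond. The product has no formal charges, and in it O5 bridges N6 and C9. C9 is now a stereocentre, drawn with one defined configuration and carrying hydrogen, O5, the furan ring and C2, while C7 is a methylene end.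

The geometries are those optimised in the gas phase, and a solvent model enters by single-point energies on them; as its zero a barrier has the reactant at its lowest located minimum; one level serves throughout, B3LYP-D3(BJ)/def2-SVP, and the energies are electronic. For this step a barrier of 17.4 kcal/mol in a conductor-like polarizable continuum model of acetonitrile stands beside one of 16.3 kcal/mol in the SMD (solvation model based on density) continuum model of acetonitrile; that makes a shift of -1.1 kcal/mol. Taking the 89 counted steps of the class together, the barrier shifts by a median of -1.0 kcal/mol, in eight of ten steps by -1.5 kcal/mol to -0.8 kcal/mol; this step, itself counted, lies within that span. If a further step of this class is in question, take 1.0 kcal/mol off its barrier in the conductor-like model of acetonitrile to estimate the one in the SMD model of acetonitrile, the margin being 0.5 kcal/mol, the farthest that the span runs from its median; the margin takes up the spread of the shift: how near a continuum model comes to a real solvent is another matter. Worked through for this step, 17.4 kcal/mol less 1.0 kcal/mol equals 16.4 kcal/mol, and the calculation in the SMD model of acetonitrile has 16.3 kcal/mol, and that leaves 0.1 kcal/mol, inside the margin; without the 1.0 kcal/mol of the rule the gap is 1.1 kcal/mol. On the same geometries the more reliable ωB97M-V/def2-TZVP puts this step's gas-phase barrier 11.8 kcal/mol higher than B3LYP-D3(BJ)/def2-SVP does.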